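Start with what is drawn: `C[Si](C)(C)[C:6]1=[N:8][C@H:5](C)[CH2:4]1>>C[Si](C)(C)[C:6](=[CH2:4])/[N:8]=[CH:5]\C`. On the left, C4, C5, C6 and N8 make a four-membered ring. C6 carries the trimethylsilyl group and is doubly bonded to N8. C5 carries a methyl group and one hydrogen, and it is a stereocentre. C4 is a methylene group lying between C5 and C6. On the right the ring is gone: the silicon group stands on C6, the methyl group stands on C5, and C4 has become a methylene end.

What has to change? C4-C5 breaks. C4-C6 rises to a double bond. N8-C5 rises to a double bond. C6-N8 drops to a single bond. As drawn, from left to right, this step is a four-electron ring opening of a 1-azetine.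

The drawings settle which bonds change, and they stop there. Three things remain to be known. How high is the saddle point? How do the two sides stand against each other? And how far do those numbers differ from level to level?

The saddle point and the minima on both sides were optimised at B3LYP-D3(BJ)/def2-SVP, and each other level here is a single point on those geometries. Unless something else is named, an energy here is an electronic energy at B3LYP-D3(BJ)/def2-SVP in the gas phase, and a barrier is counted from the reactant at its lowest located minimum. How high, then, is the saddle point? The calculation finds a barrier in electronic energy above the reactant at its lowest located minimum at B3LYP-D3(BJ)/def2-SVP in the gas phase that comes to 37.3 kcal/mol. And the two sides? Between them stands a reaction energy in electronic energy between the separate, relaxed molecules of the two sides at B3LYP-D3(BJ)/def2-SVP in the gas phase that comes to -8.8 kcal/mol.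

Those are the answers of one level, and a sceptic asks the same questions again at the next. The saddle point now comes out with a barrier in electronic energy above the reactant at its lowest located minimum at M06-2X/def2-TZVP//B3LYP-D3(BJ)/def2-SVP in the gas phase that comes to 40.6 kcal/mol. Going from B3LYP-D3(BJ)/def2-SVP to M06-2X/def2-TZVP//B3LYP-D3(BJ)/def2-SVP, in electronic energy in the gas phase, raises the barrier, counted from the reactant at its lowest located minimum, by 3.3 kcal/mol. The two sides come out with a reaction energy in electronic energy between the separate, relaxed molecules of the two sides at M06-2X/def2-TZVP//B3LYP-D3(BJ)/def2-SVP in the gas phase that comes to -6.6 kcal/mol.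

Two levels remain, and each has to answer for itself. What does the next one report? For the saddle point, the answer is a barrier in electronic energy above the reactant at its lowest located minimum at ωB97M-V/def2-TZVP//B3LYP-D3(BJ)/def2-SVP in the gas phase that comes to 41.0 kcal/mol. Going from B3LYP-D3(BJ)/def2-SVP to ωB97M-V/def2-TZVP//B3LYP-D3(BJ)/def2-SVP, in electronic energy in the gas phase, raises the barrier, counted from the reactant at its lowest located minimum, by 3.6 kcal/mol. The two sides stand at a reaction energy in electronic energy between the separate, relaxed molecules of the two sides at ωB97M-V/def2-TZVP//B3LYP-D3(BJ)/def2-SVP in the gas phase that comes to -4.3 kcal/mol.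

One more round of the same two questions remains. The saddle point has a barrier in electronic energy above the reactant at its lowest located minimum at ωB97X-D/def2-TZVP//B3LYP-D3(BJ)/def2-SVP in the gas phase that comes to 42.1 kcal/mol. The two sides have a reaction energy in electronic energy between the separate, relaxed molecules of the two sides at ωB97X-D/def2-TZVP//B3LYP-D3(BJ)/def2-SVP in the gas phase that comes to -4.3 kcal/mol. Going from B3LYP-D3(BJ)/def2-SVP to ωB97X-D/def2-TZVP//B3LYP-D3(BJ)/def2-SVP, in electronic energy in the gas phase, raises the barrier, counted from the reactant at its lowest located minimum, by 4.8 kcal/mol.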